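Notes to self, for when I come back to this saddle point. Bonds to track in `COc1cccc([C:7]#[CH:4])c1.C[BH:3]C>>COc1cccc(/[CH:7]=[CH:4]/[B:3](C)C)c1`: C4-B3 forms, C7-H3 forms, B3-H3 breaks. The step drawn here, read from left to right, is a hydroboration of an alkyne by a free monomeric borane, boron and hydrogen adding to one side over four centres.

Reading the structures: C4 is the alkyne carbon at the open end of the chain and keeps its own hydrogen. C7 is the alkyne carbon attached to the ring, and that ring carries a methoxy group in the meta position. B3 carries two methyl groups and H3. On the right-hand side B3 stands on C4 and the former H3 stands on C7, so each alkyne carbon picks up one new partner, and both partners come from the one bond that breaks. C4-C7 is drawn triple on the left and double on the right. The methyl groups stay on B3, and the methoxy group stays on the ring.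

The saddle point and the minima on both sides were optimised at B3LYP-D3(BJ)/def2-SVP, and every other level here is a single point on those structures. So, the open questions. How high is the saddle point over the two starting molecules? What does that height become when the count starts from the complex of the partners? And how far does each number differ from level to level?

Unless the sentence names something else, read every energy as electronic energy at B3LYP-D3(BJ)/def2-SVP in the gas phase and every barrier as measured from the separated molecules. Start at the geometry's own level, where the calculation has a 0.8 kcal/mol barrier in electronic energy above the separated molecules at B3LYP-D3(BJ)/def2-SVP in the gas phase. The two partners also form a complex on this path, and that complex brings a 6.0 kcal/mol barrier in electronic energy above the complex of the two partners at B3LYP-D3(BJ)/def2-SVP in the gas phase. Counted from the complex of the two partners the barrier in electronic energy at B3LYP-D3(BJ)/def2-SVP in the gas phase is 5.2 kcal/mol higher than counted from the separated molecules. The depth of the complex is no sharp number here: in a double-zeta basis close partners borrow each other's basis functions, and that lowers both the complex and the transition state by a few kcal/mol against the separated molecules.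

Now the two single-point levels, the basis set swap first and the change of method second. For the basis set swap the computed result is a 0.7 kcal/mol barrier in electronic energy above the separated molecules at B3LYP-D3(BJ)/6-31G(d)//B3LYP-D3(BJ)/def2-SVP in the gas phase. Beside it stands a 6.8 kcal/mol barrier in electronic energy above the complex of the two partners at B3LYP-D3(BJ)/6-31G(d)//B3LYP-D3(BJ)/def2-SVP in the gas phase. The change of method brings a 0.3 kcal/mol barrier in electronic energy above the separated molecules at ωB97X-D/def2-SVP//B3LYP-D3(BJ)/def2-SVP in the gas phase. Its partner number is a 5.5 kcal/mol barrier in electronic energy above the complex of the two partners at ωB97X-D/def2-SVP//B3LYP-D3(BJ)/def2-SVP in the gas phase.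

What about the far end of the step, the product `COc1cccc(/C=C/B(C)C)c1`? At the geometry's own level the calculation has a -55.8 kcal/mol reaction energy in electronic energy between the separate, relaxed molecules of the two sides at B3LYP-D3(BJ)/def2-SVP in the gas phase. The basis set swap brings a -55.7 kcal/mol reaction energy in electronic energy between the separate, relaxed molecules of the two sides at B3LYP-D3(BJ)/6-31G(d)//B3LYP-D3(BJ)/def2-SVP in the gas phase. The change of method brings a -56.7 kcal/mol reaction energy in electronic energy between the separate, relaxed molecules of the two sides at ωB97X-D/def2-SVP//B3LYP-D3(BJ)/def2-SVP in the gas phase.

Last item for these notes: how far each barrier lies from the one at the geometry's own level, in the same order as above. For the basis set swap, in electronic energy in the gas phase, the change from B3LYP-D3(BJ)/def2-SVP to B3LYP-D3(BJ)/6-31G(d)//B3LYP-D3(BJ)/def2-SVP moves the barrier, counted from the separated molecules, by 0.1 kcal/mol: the two values count as about the same. For the change of method, in electronic energy in the gas phase, the change from B3LYP-D3(BJ)/def2-SVP to ωB97X-D/def2-SVP//B3LYP-D3(BJ)/def2-SVP moves the barrier, counted from the separated molecules, by 0.5 kcal/mol: the two values count as about the same.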